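`C[Si](C)(C)[C:6]([CH2:7][SiH:9](C)C)=[O:4]>>C[Si](C)(C)[C:6](=[CH2:7])[O:4][SiH:9](C)C`

`C[SiH:9](C)[CH2:7][C:6](c1c(F)c(F)c(F)c(F)c1F)=[O:4]>>C[SiH:9](C)[O:4][C:6](c1c(F)c(F)c(F)c(F)c1F)=[CH2:7]`

Read from left to right, both reactions drawn here are of one class: each is a 1,3-shift of a silyl group from carbon to oxygen.

Both the trimethylsilyl member and the pentafluorophenyl member share one reacting core. A dimethylsilyl group, whose silicon Si9 bears two methyl groups and one hydrogen, is attached to the methylene carbon C7, and C7 is attached to the carbonyl carbon C6, which holds O4 by a double bond. In both reactions, Si9-O4 forms and Si9-C7 breaks in the same step. Within that step, C7-C6 rises to a double bond and C6-O4 drops to a single bond.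

The one group that is changed stands on C6. The reactant of the trimethylsilyl member is an acylsilane: C6 is bonded directly to the silicon of a trimethylsilyl group, which carries three methyl groups. The reactant of the pentafluorophenyl member is an aryl ketone: C6 is bonded directly to a ring carbon of a six-membered aromatic ring with fluorine on each of its other five carbons. C6 belongs to neither the bond that forms nor the bond that breaks; it is the atom next to both C7 and O4, where those two events take place. The bond from C6 to the varied group is drawn single on both sides of each reaction.

The products are silyl enol ethers, with C7 as a terminal methylene and the dimethylsilyl group on O4. C6 retains the trimethylsilyl group in one product and the pentafluorophenyl ring in the other.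

Two barriers that lie 1.0 kcal/mol or less apart count as too close to call; the kind of energy and the medium stay the same throughout: electronic energy, in the gas phase; either member's barrier starts from the reactant at its lowest located minimum; one set of geometries, from B3LYP-D3(BJ)/def2-SVP, serves both levels.

The trimethylsilyl member comes to a barrier of 29.8 kcal/mol at M06-2X/def2-TZVP, the pentafluorophenyl member to one of 33.0 kcal/mol; the gap is 3.2 kcal/mol, and the lower barrier is the trimethylsilyl member's.

For the trimethylsilyl member the barrier at ωB97M-V/def2-TZVP is 29.1 kcal/mol, for the pentafluorophenyl member it is 33.1 kcal/mol, a gap of 4.0 kcal/mol with the trimethylsilyl member as the lower.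

With the change of level the trimethylsilyl member's barrier moves by -0.7 kcal/mol and the pentafluorophenyl member's by +0.1 kcal/mol; the gap, the pentafluorophenyl member's barrier less the trimethylsilyl member's, goes from +3.2 kcal/mol to +4.0 kcal/mol: a move of 0.8 kcal/mol.

Across 196 counted pairs of 185 reactions in this class, 0.6 kcal/mol is the median size of a barrier's move and 0.2 kcal/mol that of a gap's; eight of ten gaps move by 0.5 kcal/mol or less; of the 126 pairs whose gap is called at M06-2X/def2-TZVP, the order at ωB97M-V/def2-TZVP is the same in 118, the reverse in none and too close to call in 8; the count takes in this pair too.

Turning to a further pair of the class, what the gap is at M06-2X/def2-TZVP serves as the estimate at ωB97M-V/def2-TZVP, and eight of ten stay within 0.5 kcal/mol of that; a barrier by itself moves by 0.6 kcal/mol in the median, at least twice as far as a gap (0.2 kcal/mol); how true either level is lies outside these numbers.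

With 0.8 kcal/mol, the move of this pair's gap lies beyond the allowance of 0.5 kcal/mol; the order of the two holds, with the trimethylsilyl member the lower at M06-2X/def2-TZVP as at ωB97M-V/def2-TZVP.

How often such an estimate holds was counted on some computed cases of the class; for further cases it may hold less often.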